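`[H]/[N:3]=[CH:2]/CC(C)[CH2:9][NH2:4]`

I begin with the bonds. C2-H9 forms and N3-H4 forms. C9-H9 breaks and N4-H4 breaks. That makes two bonds made and two bonds broken, all in the same step.

Now the structures. The reactant is `[H]/[N:3]=[CH:2]/CC(C)[CH2:9][NH2:4]`. C2 is the imine carbon, doubly bonded to N3. At the other end of the chain, C9 carries H9 and the amine nitrogen N4, and N4 carries H4. The product is `[H]/[N:4]=[CH:9]/C(C)C[CH2:2][NH2:3]`. There the roles of the two ends are exchanged. C2-N3 drops to a single bond. C9-N4 rises to a double bond. I read this as two hydrogen atoms passing from the amine end to the imine end: H9 from carbon to carbon, H4 from nitrogen to nitrogen.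

What does the saddle point look like? The reacting atoms C2, N3, H4, N4, C9 and H9 form a ring of six atoms there. I commit to that shape and move on.

The geometries, the saddle point's and those of the minima on both sides, come from B3LYP-D3(BJ)/def2-SVP. Each other level is a single point on them.

What is open? How high is the barrier at the geometry's own level? What do the other two levels give for it, and which way does each shift go? What separates the two ends of the path?

One convention before any energy: energies are given in electronic energy at B3LYP-D3(BJ)/def2-SVP in the gas phase, unless something else is named, and a barrier is counted from the minimum at the reactant end of the path.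

For the climb, on the geometries optimised at B3LYP-D3(BJ)/def2-SVP, the saddle point's and those of the minima on both sides, the barrier in electronic energy above the minimum at the reactant end of the path in the gas phase comes to 44.7 kcal/mol at B3LYP-D3(BJ)/def2-SVP, 51.3 kcal/mol at M06-2X/def2-TZVP and 51.1 kcal/mol at ωB97M-V/def2-TZVP.

I take the shifts one level after another. For the M06-2X level, in electronic energy in the gas phase, the change from B3LYP-D3(BJ)/def2-SVP to M06-2X/def2-TZVP//B3LYP-D3(BJ)/def2-SVP raises the barrier, counted from the minimum at the reactant end of the path, by 6.6 kcal/mol. For the remaining level, in electronic energy in the gas phase, the change from B3LYP-D3(BJ)/def2-SVP to ωB97M-V/def2-TZVP//B3LYP-D3(BJ)/def2-SVP raises the barrier, counted from the minimum at the reactant end of the path, by 6.4 kcal/mol.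

Now the two ends. The geometry's own level yields a reaction energy in electronic energy between the minima at the two ends of the path at B3LYP-D3(BJ)/def2-SVP in the gas phase that comes to 2.6 kcal/mol. Next I note a reaction energy in electronic energy between the minima at the two ends of the path at M06-2X/def2-TZVP//B3LYP-D3(BJ)/def2-SVP in the gas phase that comes to 3.4 kcal/mol. The list closes with a reaction energy in electronic energy between the minima at the two ends of the path at ωB97M-V/def2-TZVP//B3LYP-D3(BJ)/def2-SVP in the gas phase that comes to 3.1 kcal/mol.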